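Question: what is the barrier of the step `[H]/N=[C:2](/C)[N:6](C)/[N:1]=[CH:9]/C>>[H]/N=[C:2](C)\[N+:1](=[CH:9]/C)[N-:6]C` in each of two kinds of calculation, where does it stand among the steps of its class, and what allowance belongs on a next step of that class?

Answer: C2 carries a methyl group and a double bond to an imine nitrogen that bears one hydrogen, and its third bond goes to N6. N6 carries a methyl group and a single bond to N1. N1 is doubly bonded to C9, and C9 bears one hydrogen and a methyl group. These four atoms are the reacting atoms of this step. The steps of its class are taken from two public data sets and computed anew: those in which the same pattern of bonds between the same elements forms, breaks and changes in order.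

The reactant is an open chain with no formal charge. It is a hydrazone whose carbon end is C9 and whose nitrogen-nitrogen link is N1 to N6, and the imine carbon C2 stands as a substituent on N6. N1 has only two neighbours as drawn, C9 and N6.

In the step, N6-C2 breaks and C2-N1 forms: one bond breaks, one bond forms, and C2 changes its place from one nitrogen of the link to the other. The product is a neutral species with two formal charges, an azomethine imine. Its new bond is C2-N1. N1 now bears C2, N6 and the double bond to C9, with a formal positive charge. N6 now bears only its methyl group and N1, with a formal negative charge. No hydrogen changes its atom, and the link between N1 and N6 is drawn on both sides.

Geometries from B3LYP-D3(BJ)/def2-SVP; on them electronic energies in the gas phase, barriers from the minimum at the reactant end of the path.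

At M06-2X/def2-TZVP this step's barrier is 59.8 kcal/mol, at ωB97M-V/def2-TZVP 60.5 kcal/mol: a move by +0.7 kcal/mol. In its class, 59 steps computed alike, the same change comes to -0.1 kcal/mol in the median and to between -1.8 kcal/mol and +0.6 kcal/mol in eight of ten: this step lies over the upper end of that span. A small median move, -0.1 kcal/mol: what counts on a next step of this class computed alike is the allowance, 1.7 kcal/mol around the barrier at M06-2X/def2-TZVP with the median added: it held in eight of ten or more of these steps. On this step itself 59.8 kcal/mol with the median added gives 59.7 kcal/mol, 0.8 kcal/mol from the 60.5 kcal/mol at ωB97M-V/def2-TZVP: within that allowance; the allowance is the longer of the span's two sides, so a step beyond the span's nearer end can still lie within the allowance; without the median added the miss is 0.7 kcal/mol; this step is itself among the 59 steps counted.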